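`COc1ccc([C:9]([CH:6]=[CH2:7])=[CH2:8])cc1.N#C[C:2]#[CH:3]>>COc1ccc([C:9]2=[CH:6][CH2:7][C:2](C#N)=[CH:3][CH2:8]2)cc1`

`C[C:9]([CH:6]=[CH2:7])=[CH2:8].N#C[C:2]#[CH:3]>>C[C:9]1=[CH:6][CH2:7][C:2](C#N)=[CH:3][CH2:8]1`

The two reactions drawn here belong to one class: read from left to right, each is a Diels-Alder reaction with an alkyne as the dienophile.

The alkyne is the same molecule in both the 4-methoxyphenyl member and the methyl member: a terminal alkyne, with C2 bearing the cyano group and C3 bearing its hydrogen. The diene skeleton is shared too: four carbons in a row, C8, C9, C6, C7, with C9-C8 and C7-C6 as the two double bonds and C6-C9 as the single bond between them.

Bond changes, the same for both: C7-C2 forms and C8-C3 forms, and no bond breaks outright. Among the bonds already there, C9-C8 drops to a single bond, C7-C6 drops to a single bond, C6-C9 rises to a double bond, and C2-C3 drops to a double bond.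

One thing differs: the group on C9. In the 4-methoxyphenyl member, C9 carries a benzene ring, with the methoxy group para to the point of attachment. In the methyl member, C9 carries a methyl group. C9 forms neither new bond itself, but it is directly bonded to C8, which does.

Products: each is a six-membered ring running C9, C6, C7, C2, C3, C8, with double bonds at C6-C9 and C2-C3 and methylene carbons at C7 and C8. The cyano group stays on C2, and the varied group stays on C9.

All barriers here are electronic energies from one level, B3LYP-D3(BJ)/def2-SVP; at 1.0 kcal/mol or less a gap counts as too close to call; both media use one set of geometries, optimised in the gas phase; for either member a barrier is the height above the separated molecules.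

In the gas phase the barrier is 10.1 kcal/mol for the 4-methoxyphenyl member and 13.3 kcal/mol for the methyl member; the gap is 3.2 kcal/mol, and the lower barrier is the 4-methoxyphenyl member's.

The barriers in a conductor-like polarizable continuum model of acetonitrile are 9.0 kcal/mol for the 4-methoxyphenyl member and 12.3 kcal/mol for the methyl member, a gap of 3.3 kcal/mol with the 4-methoxyphenyl member as the lower.

Between the gas phase and the conductor-like model of acetonitrile the two barriers move by -1.1 kcal/mol (the 4-methoxyphenyl member) and -1.0 kcal/mol (the methyl member); the gap between the two, counted as the methyl member's barrier less the 4-methoxyphenyl member's, changes from +3.2 kcal/mol to +3.3 kcal/mol, by 0.1 kcal/mol.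

Over 195 counted pairs, made of 214 reactions of this class, a single barrier moves by a median of 0.7 kcal/mol, the gap of a pair by a median of 0.5 kcal/mol, signs left aside; eight of ten gaps stay within 0.9 kcal/mol; the order that is called in the gas phase, in 122 pairs, stands in the conductor-like model of acetonitrile in 108, is turned round in none and is too close to call in 14; the class's count takes in this pair too.

Where a further pair of the class comes in, carry the gap over from the gas phase to the conductor-like model of acetonitrile unchanged and allow 0.9 kcal/mol, which covers eight cases of ten; a barrier by itself moves by 0.7 kcal/mol in the median, more than a gap (0.5 kcal/mol) but less than twice as far; none of these numbers says how accurate the continuum model is.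

This pair's own move of the gap, 0.1 kcal/mol, lies within the 0.9 kcal/mol that covers eight cases of ten; the order of the two holds, with the 4-methoxyphenyl member the lower in the gas phase as in the conductor-like model of acetonitrile.

How often such an estimate holds was counted on some computed cases of the class; for further cases it may hold less often.

B3LYP-D3(BJ)/def2-SVP puts the gas-phase barriers too low: on the same geometries ωB97M-V/def2-TZVP gives 17.9 kcal/mol for the 4-methoxyphenyl member and 19.9 kcal/mol for the methyl member.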